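`COC(=O)[C@H]1[C@H](C(C)=O)[C@@:3]2(C)[N:9]=[CH:4][C@@H:7]1[N:6]=[N:1]2`

I start with what is drawn. C3 carries a methyl group. It is bonded to N9 and to the ring carbon with the acetyl group. C7 carries one hydrogen. It is bonded to C4 and to the ring carbon with the ester group. N9 and C4 share a double bond. N1 and N6 share a double bond, and they bridge C3 and C7.

Here is the step: `COC(=O)[C@H]1[C@H](C(C)=O)[C@@:3]2(C)[N:9]=[CH:4][C@@H:7]1[N:6]=[N:1]2>>COC(=O)[C@H]1[C@H](C(C)=O)[C:3](C)=[N:9][CH:4]=[CH:7]1.[N:6]#[N:1]`. The step drawn here, read from left to right, is a retro-Diels-Alder loss of dinitrogen from the bicyclic adduct of an azine and an alkene. I read two bonds that break: C3-N1 and N6-C7. The bridge leaves as dinitrogen, and N1-N6 rises to a triple bond. In the remaining ring, C3-N9 rises to a double bond, C4-N9 drops to a single bond, and C7-C4 rises to a double bond. I commit to that reading.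

Now the expectations from the structures alone. The forecaster reasoned that the loss of dinitrogen would supply a large driving force. The ring should also gain conjugation. The transition state should therefore come early. The forecaster reasoned that stretching C3-N1 would leave a well stabilized center on tertiary C3 beside N9. It reasoned that stretching N6-C7 would leave a less stabilized center on C7. C3-N1 should then change before N6-C7. The forecaster concluded that no discrete intermediate would form. The second bond should simply follow after the saddle, and the step should run in one stage. The forecaster argued that the tertiary center and the conjugation gained should lower the barrier noticeably. It guessed a value for the barrier with those features in mind.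

Now I walk the path. What follows is electronic energy at B3LYP-D3(BJ)/def2-SVP in the gas phase wherever nothing else is named, with each barrier counted from the minimum at the reactant end of the path. The bond orders are of Wiberg's kind, in the IAO basis. I look at C3-N1 and N6-C7 on the near side of the saddle. At 1% of the stretch of the path in which the bonds change the electronic energy at B3LYP-D3(BJ)/def2-SVP in the gas phase is 1.4 kcal/mol above the minimum at the reactant end of the path, with C3-N1 at 1.57 Å (bond order 0.86), N6-C7 at 1.57 Å (0.88).

Where does the transition state lie? The transition state lies at 26% of the stretch of the path in which the bonds change. The blind forecast that the transition state would be early holds: judged by how far the bond changes have come, the transition state is early.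

How high is it? The climb comes out as a barrier of 6.5 kcal/mol in electronic energy above the minimum at the reactant end of the path at B3LYP-D3(BJ)/def2-SVP in the gas phase. Beside it stands a barrier of 9.8 kcal/mol in electronic energy above the minimum at the reactant end of the path at ωB97M-V/def2-TZVP//B3LYP-D3(BJ)/def2-SVP in the gas phase. As for the height, the blind forecast of 27.0 kcal/mol for the barrier in electronic energy above the minimum at the reactant end of the path at B3LYP-D3(BJ)/def2-SVP in the gas phase lies 20.5 kcal/mol over the calculated value.

Do C3-N1 and N6-C7 change together or one after the other? The blind forecast that C3-N1 would change before N6-C7 along the path does not hold: along the path N6-C7 and C3-N1 change together. N6-C7 and C3-N1 are about equally far along at the transition state.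

How many stages does the path have? The blind forecast that the path would run in one stage holds: the path runs in one stage.

I look once more at C3-N1 and N6-C7. At 95% of the stretch of the path in which the bonds change the electronic energy at B3LYP-D3(BJ)/def2-SVP in the gas phase is 21.9 kcal/mol below the minimum at the reactant end of the path, with C3-N1 at 2.44 Å (bond order 0.05), N6-C7 at 2.50 Å (0.05). At 95% of that stretch the path is not yet at its end: the energy there lies 15.5 kcal/mol above the minimum at the product end of the path. The calculation finds a reaction energy in electronic energy between the minima at the two ends of the path at B3LYP-D3(BJ)/def2-SVP in the gas phase that comes to -37.4 kcal/mol.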